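`COC(=O)[C:9]1=[C:1](OC)[CH2:7][S:2](=O)(=O)[CH2:4]1>>COC(=O)[C:9]([C:1](OC)=[CH2:7])=[CH2:4].O=[S:2]=O`

`COC(=O)O[C:9]1=[C:1](OC)[CH2:7][S:2](=O)(=O)[CH2:4]1>>COC(=O)O[C:9]([C:1](OC)=[CH2:7])=[CH2:4].O=[S:2]=O`

Taken from left to right as drawn, the one reaction is a cheletropic loss of sulfur dioxide from a 3-sulfolene to a diene and so is the other.

Same in both members: the left-hand side is a five-membered ring of C9, C1, C7, S2 and C4, with a double bond between C9 and C1, a methoxy group on C1 and two oxygens on S2. The right-hand side is two molecules: an open-chain diene with the carbon chain C7, C1, C9, C4, and sulfur dioxide, which is S2 with its two oxygens. Bond changes, told once for both: C7-S2 breaks and C4-S2 breaks, so S2 has no carbon neighbour on the right-hand side. C7-C1 rises to a double bond, C9-C4 rises to a double bond, and C1-C9 drops to a single bond.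

The one changed group is the substituent on C9. In the methoxycarbonyl member, the group's carbonyl carbon is bonded directly to C9. In the methoxycarbonyloxy member, an oxygen stands between C9 and that carbonyl carbon. In both members and on both sides, the group is on C9, an atom whose own bonds change, with C1 and C4 as its ring or chain neighbours. On the left-hand side, S2 is two bonds from C9, through C4.

One definition serves both members: right-hand side less left-hand side, taken between the separate, relaxed molecules of the two sides; the four reaction energies are electronic energies, computed at B3LYP-D3(BJ)/def2-SVP; two reaction energies within 1.0 kcal/mol of each other are too close to call; otherwise the more negative one is named as the lower; the same structures, those optimised in the gas phase, are used in both media.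

In the gas phase the reaction energy of the methoxycarbonyl member is 6.3 kcal/mol and that of the methoxycarbonyloxy member 3.2 kcal/mol: the methoxycarbonyloxy member is lower in reaction energy by 3.1 kcal/mol.

In a conductor-like polarizable continuum model of toluene, 9.6 kcal/mol is computed as the reaction energy of the methoxycarbonyl member, 5.1 kcal/mol as that of the methoxycarbonyloxy member; the two differ by 4.5 kcal/mol, with the methoxycarbonyloxy member the lower.

On paper, the methoxycarbonyloxy member's reaction forwards and the methoxycarbonyl member's backwards add up to an exchange, whose energy is the methoxycarbonyloxy member's reaction energy less the methoxycarbonyl member's.

The methoxycarbonyl member's reaction energy shifts by +3.3 kcal/mol between the gas phase and the conductor-like model of toluene; the methoxycarbonyloxy member's shifts by +1.9 kcal/mol: the difference goes from -3.1 kcal/mol to -4.5 kcal/mol, a change of 1.4 kcal/mol.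

For this class the count runs over 365 pairs, which draw on 285 reactions: the median sizes are 1.7 kcal/mol for the shift of a reaction energy and 0.2 kcal/mol for the change of a difference; in eight pairs out of ten the change stays at 0.5 kcal/mol or less; ranking is possible in the gas phase for 269 pairs: in the conductor-like model of toluene the ranking comes out the same in 262, opposite in none, too close to call in 7; this pair is part of that count.

Given a further pair from this class, take the difference in the conductor-like model of toluene to be its value in the gas phase: within 0.5 kcal/mol of that value eight times out of ten; of the 269 ranked pairs the ranking survives in 262; single reaction energies are shifted at least twice as much, 1.7 kcal/mol against 0.2 kcal/mol in the median; whether the continuum model is right in itself, these counts do not say.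

The rule, applied to this pair, misses by 1.4 kcal/mol, outside the 0.5 kcal/mol allowed; the methoxycarbonyloxy member stays the lower member, in the gas phase and in the conductor-like model of toluene.

How often such an estimate holds was counted on some computed cases of the class; for further cases it may hold less often.

A basis as small as def2-SVP describes oxidised sulfur poorly. On the same geometries the more reliable ωB97M-V/def2-TZVP gives gas-phase reaction energies of +16.4 kcal/mol for the methoxycarbonyl member and +13.9 kcal/mol for the methoxycarbonyloxy member.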